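What has to happen to the bonds in `[H]/[N:1]=[CH:2]/N.O[CH2:7][CH3:4]>>O[CH:7]=[CH2:4].N[CH2:2][NH2:1]`, and what barrier does the calculation give for it?

Two bonds have to be made, C2-H7 and N1-H4, and two have to be broken, H7-C7 and H4-C4. The steps classed with this one are steps that start from two molecules, taken from a public data set and computed anew; they share one pattern of bonds with it: a carbon-hydrogen bond forms, a hydrogen-nitrogen bond forms, two carbon-hydrogen bonds break, a carbon-carbon single bond becomes a double bond and a carbon-nitrogen double bond becomes a single bond. In the steps of one class the same bonds change and the same ones share an atom; the members have at most 9 non-hydrogen atoms.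

Let us take the two molecules in turn. The first, `[H]/[N:1]=[CH:2]/N`, is formamidine: C2 carries one hydrogen and an amino group and is joined by a double bond to N1, which carries one hydrogen of its own. The second, `[CH3:4][CH2:7]O`, is ethanol: C7 carries the hydroxyl group, H7 and one further hydrogen, and it is bonded to C4, a methyl carbon that carries H4 and two further hydrogens. H7 and H4 stand on neighbouring carbons of ethanol, and C2 and N1 are the two ends of the double bond of formamidine. C7-C4 rises to a double bond, and C2-N1 drops to a single bond. At the saddle point the reacting atoms form a ring of six atoms: C2, H7, C7, C4, H4 and N1. The products are `C=CO`, ethenol, with the hydroxyl group now on a doubly bonded carbon, and `N[CH2:2][NH2:1]`, methanediamine, in which C2 is a methylene carbon between two amino groups.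

Geometries from B3LYP-D3(BJ)/def2-SVP; on them electronic energies in the gas phase, barriers from the separated molecules. From B3LYP-D3(BJ)/def2-SVP to ωB97M-V/def2-TZVP this step's barrier goes from 45.8 kcal/mol to 56.5 kcal/mol: by +10.7 kcal/mol. The class's own record, 54 steps computed alike: a median move of +9.5 kcal/mol, eight of ten from +8.4 kcal/mol to +11.5 kcal/mol: this step lies inside that span. Take the barrier at B3LYP-D3(BJ)/def2-SVP of a next step computed alike and add the median of its class; the barrier at ωB97M-V/def2-TZVP should lie within 2.0 kcal/mol of that: of the steps counted, eight of ten or more bear that out. This step's own barriers, 45.8 kcal/mol at B3LYP-D3(BJ)/def2-SVP and 56.5 kcal/mol at ωB97M-V/def2-TZVP, differ by 10.7 kcal/mol; the sum with the median, 55.3 kcal/mol, is 1.2 kcal/mol off, within the allowance. This step is one of the 54 steps counted.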